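Student: When someone quotes "the barrier" for this step, which number do they mean, and how far apart can the candidates lie?

Tutor: Let us begin with the drawing, `Fc1c(F)c(F)c([C:7]([CH2:3][O:5][CH:6]=[CH2:9])=[CH2:2])c(F)c1F>>Fc1c(F)c(F)c([C:7](=[CH2:3])[CH2:2][CH2:9][CH:6]=[O:5])c(F)c1F`. A phenyl ring carrying five fluorine atoms sits on C7, the central carbon of the allyl part. C7 also holds the methylene end C2 and the methylene C3, and C3 is bonded to O5. The vinyl group on O5, made of C6 and C9, carries hydrogen alone.

The step drawn here, read from left to right, is a Claisen-type [3,3]-sigmatropic rearrangement of an allyl vinyl or allyl aryl ether, sulfide or amine.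

C9-C2 forms and O5-C3 breaks. C6-O5 rises to a double bond, and so does C3-C7. C9-C6 drops to a single bond, and so does C7-C2. The reacting atoms form a ring of six atoms, and the transition state is a boat.

The forecaster reasoned that the ring on C7 stood outside the main flow of electron density. That ring should only mildly touch the barrier. The forecaster judged that a boat would pay for eclipsing and poorer orbital alignment against a chair. The forecaster reasoned that trading a carbon-carbon pi bond and a carbon-oxygen single bond for a carbon-oxygen double bond and a carbon-carbon single bond would make the step exothermic.

Now for the convention behind the numbers: unless something else is named, an energy here is an electronic energy at ωB97M-V/def2-TZVP on geometries from B3LYP-D3(BJ)/def2-SVP in the gas phase and a barrier is counted from the reactant at its lowest located minimum. The climb to the saddle point comes out as a barrier of 37.1 kcal/mol above the reactant at its lowest located minimum, in electronic energy at ωB97M-V/def2-TZVP//B3LYP-D3(BJ)/def2-SVP in the gas phase. The blind forecast of 33.0 kcal/mol for the barrier in electronic energy above the reactant at its lowest located minimum at ωB97M-V/def2-TZVP//B3LYP-D3(BJ)/def2-SVP in the gas phase was 4.1 kcal/mol too low.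

From here we change the kind of energy, one term at a time. Zero-point energy comes in next, and the step then has a barrier of 35.7 kcal/mol above the reactant at its lowest located minimum, in electronic energy with zero-point energy at ωB97M-V/def2-TZVP//B3LYP-D3(BJ)/def2-SVP in the gas phase. The enthalpy of activation is the difference in enthalpy between the transition state and the reactant, with zero-point and thermal energy counted in. For this step the calculation has a barrier of 35.4 kcal/mol above the reactant at its lowest located minimum, in enthalpy at ωB97M-V/def2-TZVP//B3LYP-D3(BJ)/def2-SVP in the gas phase. At B3LYP-D3(BJ)/def2-SVP in the gas phase, enthalpy in place of electronic energy lowers the barrier, counted from the reactant at its lowest located minimum, by 1.7 kcal/mol.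

Free energy is the next kind, and the harmonic treatment gives a barrier of 36.5 kcal/mol above the reactant at its lowest located minimum, in free energy (harmonic, 1 atm) at ωB97M-V/def2-TZVP//B3LYP-D3(BJ)/def2-SVP in the gas phase. At B3LYP-D3(BJ)/def2-SVP in the gas phase, free energy (harmonic, 1 atm) in place of electronic energy moves the barrier, counted from the reactant at its lowest located minimum, by 0.6 kcal/mol: the two values count as about the same. Treating the low modes after Grimme gives a barrier of 36.3 kcal/mol above the reactant at its lowest located minimum, in free energy (low modes after Grimme, 1 atm) at ωB97M-V/def2-TZVP//B3LYP-D3(BJ)/def2-SVP in the gas phase. The standard state is the remaining choice, and with it the step has a barrier of 36.5 kcal/mol above the reactant at its lowest located minimum, in free energy (harmonic, 1 M) at ωB97M-V/def2-TZVP//B3LYP-D3(BJ)/def2-SVP in the gas phase and a barrier of 36.3 kcal/mol above the reactant at its lowest located minimum, in free energy (low modes after Grimme, 1 M) at ωB97M-V/def2-TZVP//B3LYP-D3(BJ)/def2-SVP in the gas phase.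

Then there is the starting point of the count. The minimum at the reactant end of the path is a zero of its own, and from there the calculation has a barrier of 37.1 kcal/mol above the minimum at the reactant end of the path, in electronic energy at ωB97M-V/def2-TZVP//B3LYP-D3(BJ)/def2-SVP in the gas phase.

The path leads to the aldehyde `C=C(CCC=O)c1c(F)c(F)c(F)c(F)c1F`. The step has a -16.3 kcal/mol reaction energy between the minima at the two ends of the path, in electronic energy at ωB97M-V/def2-TZVP//B3LYP-D3(BJ)/def2-SVP in the gas phase. The step shows a -15.2 kcal/mol reaction energy between the minima at the two ends of the path, in electronic energy at B3LYP-D3(BJ)/def2-SVP in the gas phase. The calculation finds a -18.1 kcal/mol reaction energy between the reactant and the product, each at its lowest located minimum, in electronic energy at ωB97M-V/def2-TZVP//B3LYP-D3(BJ)/def2-SVP in the gas phase. The blind forecast of -19.0 kcal/mol for the reaction energy in electronic energy between the reactant and the product, each at its lowest located minimum at ωB97M-V/def2-TZVP//B3LYP-D3(BJ)/def2-SVP in the gas phase was 0.9 kcal/mol too low, which counts as a hit.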